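Two alkynes meet one nitrile oxide, `N#Cc1cccc([C:7]#[N+:9][O-:5])c1`, whose dipole runs through C7, N9 and O5 and whose carbon end C7 carries a cyanophenyl ring. In `N#Cc1cccc([C:7]#[N+:9][O-:5])c1.C[C:1]#[C:4]CO>>C[c:1]1[c:7](-c2cccc(C#N)c2)[n:9][o:5][c:4]1CO` the alkyne `C[C:1]#[C:4]CO` has a methyl group on C1 and a hydroxymethyl group on C4. In `N#Cc1cccc([C:7]#[N+:9][O-:5])c1.C[C:1]#[C:4]Br>>C[c:1]1[c:7](-c2cccc(C#N)c2)[n:9][o:5][c:4]1Br` the alkyne `C[C:1]#[C:4]Br` keeps the methyl group on C1 and has a bromine atom on C4. Two bonds form in each reaction, C7-C1 and O5-C4. Each product is a five-membered ring with nitrogen and oxygen side by side. The one change sits on an atom that gains a bond: C4, the carbon that receives O5.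

The forecaster reasoned that bromine would pull electron density off C4 and make that carbon the more electrophilic end of the alkyne. It reasoned that this would suit the nucleophilic oxygen end of the dipole. A halogen should also lower the accepting orbital of the alkyne and tighten the frontier interaction with the dipole. The forecaster judged hydroxymethyl to be close to neutral at the alkyne and to offer no comparable activation of C4. The forecaster expected the bromo member to have the lower barrier and guessed the size of the gap.

The setting, unless another is named: electronic energy, ωB97M-V/def2-TZVP//B3LYP-D3(BJ)/def2-SVP, the gas phase, with a barrier measured from the separated molecules. The blind forecast that the bromo member would have the lower barrier does not hold: the barrier in electronic energy above the separated molecules at ωB97M-V/def2-TZVP//B3LYP-D3(BJ)/def2-SVP in the gas phase for the hydroxymethyl member, 13.7 kcal/mol, is lower than that for the bromo member, 17.8 kcal/mol. Concerning the size of the gap, the blind forecast of 1.5 kcal/mol for the gap by which the bromo member would lie below the other, both barriers taken in electronic energy above the separated molecules at ωB97M-V/def2-TZVP//B3LYP-D3(BJ)/def2-SVP in the gas phase, came out 5.6 kcal/mol too large. Across the pair, the barrier in electronic energy above the separated molecules at ωB97M-V/def2-TZVP//B3LYP-D3(BJ)/def2-SVP in the gas phase of the hydroxymethyl member lies 4.1 kcal/mol below that of the bromo member.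

The two transition states come next. At each of them the reacting atoms form a ring of five atoms. Bromine and hydroxymethyl both stand on C4. The bond to ask about next is O5-C4. O5-C4 at the transition state of the hydroxymethyl member, 2.39 Å, is longer than that bond at the transition state of the bromo member, 2.31 Å. For the other forming bond, C7-C1 at the transition state of the hydroxymethyl member, 2.21 Å, is shorter than that bond at the transition state of the bromo member, 2.27 Å.

How far each bond has come is a matter of bond orders. Bond orders are Wiberg bond orders in the IAO basis, at B3LYP-D3(BJ)/def2-SVP. The transition state is early in both members. C7-C1 and O5-C4 are about equally far along at the transition state of the bromo member, and the two members are about the same in the share of its change in bond order that C7-C1 has made and the share of its change in bond order that O5-C4 has made, all at the transition state.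

The remaining question is where each step ends. The reaction energy in electronic energy between the separate, relaxed molecules of the two sides at ωB97M-V/def2-TZVP//B3LYP-D3(BJ)/def2-SVP in the gas phase for the hydroxymethyl member, -84.1 kcal/mol, is higher than that for the bromo member, -86.3 kcal/mol.

Does the O5-C4 distance at the transition state go along with the barrier in this pair?

In this pair the lower barrier in electronic energy above the separated molecules at ωB97M-V/def2-TZVP//B3LYP-D3(BJ)/def2-SVP in the gas phase goes with the longer O5-C4 distance at the transition state.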